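What could the forecaster see? Only the drawn structures, the list of bonds that change, and the question. No energy, no length, no bond order. I start from the same place.

The reactant is `NC(=O)C/C(N)=N/O`, the product `C=C(N)N(O)C(N)=O`. With labels the step reads `N[C:6](=O)[CH2:5]/[C:3](N)=[N:7]/O>>N[C:6](=O)[N:7](O)[C:3](N)=[CH2:5]`. C6 is the carbon of the primary amide group. It sits on the methylene carbon C5. C5 is joined to C3, and C3 carries an amino group and a double bond to N7. N7 carries the hydroxyl group. In the product C6 stands on N7. That means C6-N7 forms and C5-C6 breaks. C5-C3 rises to a double bond. C3-N7 drops to a single bond. The reacting atoms C6, C5, C3 and N7 close a ring of four atoms at the transition state.

Now the forecast. The forecaster reasoned that a migrating carbon bound partly to two atoms of so small a ring would have badly compressed angles. It thought the carbonyl group on C6 could take up some electron density from C5 and from N7, and that this should help. It reasoned that the amino group on C3 would help too, and that the hydroxyl group would make N7 a poorer nucleophile. The forecaster argued that a carbon-carbon single bond would have to break with no outside assistance, so it expected a costly step. The forecaster judged the two sides to be roughly equal in stability, so the saddle point should lie in the middle of the path. It expected both changing bonds to be stretched at the saddle point, and it guessed the breaking bond to be the longer one because it starts longer.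

I turn to the geometry. The forming bond comes up for inspection: the optimised saddle point has C6-N7 at 1.57 Å at the transition state, and the same bond settles as C6-N7 at 1.40 Å at the product end of the path. On this distance, the blind forecast of 1.95 Å for C6-N7 at the transition state is 0.38 Å longer than the calculated value.

Next the bond that is given up. It begins as C5-C6 at 1.54 Å at the reactant end of the path, and the saddle point shows C5-C6 at 1.99 Å at the transition state. The forecast of 2.05 Å for C5-C6 is 0.06 Å longer than the calculated value and counts as a hit.

How far have the bonds come? A convention is needed: by bond order is meant the Wiberg bond order in the IAO basis, by charge the IAO charge, at B3LYP-D3(BJ)/def2-SVP. In the calculation, C6-N7 stands at 67% of its change in bond order at the transition state, and C5-C6 stands at 49% of its change in bond order. Over both, the two forming and breaking bonds have made 58% of their change in bond order on average. As for where the saddle point lies, the blind forecast that the transition state would be central holds: the saddle point is central.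

Now the height. One more convention: energies are given in electronic energy at ωB97M-V/def2-TZVP//B3LYP-D3(BJ)/def2-SVP in the gas phase, unless something else is named, and a barrier is counted from the minimum at the reactant end of the path. The computed climb is a barrier of 61.4 kcal/mol in electronic energy above the minimum at the reactant end of the path at ωB97M-V/def2-TZVP//B3LYP-D3(BJ)/def2-SVP in the gas phase. Against that number, the blind forecast of 45.0 kcal/mol for the barrier in electronic energy above the minimum at the reactant end of the path at ωB97M-V/def2-TZVP//B3LYP-D3(BJ)/def2-SVP in the gas phase lies 16.4 kcal/mol under the calculated value.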